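Let us put the step on the board and read round the reacting atoms: `Oc1ccc(C[C@H]2[C@:2]([O:8][C:4](C)=[O:6])([CH2:5]O)[C@@H](c3cc(OC)c(cc3)O)OC2)cc1OC>>c1cc(O)c(cc1C[C@H]1/[C:2]([C@H](OC1)c1cc(OC)c(O)cc1)=[CH:5]\O)OC.[C:4](=[O:8])([OH:6])C`. The central ring of the reactant has five members, one of them oxygen. C2 sits in that ring and carries no hydrogen. Outside the ring it bears the acetate oxygen O8 and the carbon C5. C5 carries a hydroxyl group and H5. O8 is joined to C4, and C4 carries a methyl group and the carbonyl oxygen O6. One ring neighbour of C2 bears an aryl group and the ring oxygen.

As drawn, the step is a loss of acetic acid from an acetate.

What has to change? O6-H5 forms, while C2-O8 breaks and C5-H5 breaks. As drawn, C2-C5 rises to a double bond, O8-C4 becomes double and C4-O6 becomes single.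

Let us hear what a forecaster would make of this from the structures alone. The forecaster reasoned that the carbon-oxygen bond would stretch well ahead of the hydrogen transfer. It expected C2 to carry substantial cationic character and the acetate to carry negative charge. The forecaster argued that a tertiary C2 would make this charge separation easier than a primary or secondary centre would. That should bring the barrier down. It expected the oxygen on C5 and the ring oxygen to withdraw electron density from C2 and oppose further lowering. The forecaster mistakenly judged that the enol product would be less stable than a simple alkene; the hydroxyl group in fact stabilises the double bond, though the enol is less stable than its aldehyde tautomer. For the geometry it expected C2-O8 to be greatly stretched and the hydrogen to be closer to C5 than to O6.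

Now the structures themselves. For the two breaking bonds, the reactant gives us C2-O8 measuring 1.45 Å at the start of the path, beside a C5-H5 separation of 1.09 Å in the path's first minimum. Against those, the optimised structure has lengths of 1.40 Å for O6-H5 and 2.25 Å for C2-O8 and 1.26 Å for C5-H5 at the saddle point. For comparison, the acid in the products has O6-H5 of length 0.98 Å at the product end of the path.

Take the carbon-oxygen bond: the blind guess of 2.25 Å for C2-O8 in the transition structure was right to the printed digit. The guess of 1.28 Å for C5-H5 lay 0.02 Å too long.

What do the bond orders add? GFN2-xTB supplied the bond orders, of Wiberg's kind. For the three bonds that form or break, we read an O6-H5 bond order of 0.30 at the saddle point, a C2-O8 bond order of 0.17 and a C5-H5 bond order of 0.52. Next to these stand a C4-O6 bond order of 1.37, an O8-C4 bond order of 1.53 and a C2-C5 bond order of 1.33.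

How high is the climb? For the energies, the measure is gas-phase free energy (low modes after Grimme, at 298 K and 1 atm), from the minimum at the start of the path. The neural network potential OrbMol v2 provided both energies and geometries. The potential approximates ωB97M-V/def2-TZVPD. Each electronic energy includes a correction from a small network trained on related steps at the potential's target DFT level. We arrive at an activation barrier of 41.8 kcal/mol. The blind forecast of 41.0 kcal/mol for the barrier lay 0.8 kcal/mol too low. For the overall balance of the step we have a -0.6 kcal/mol reaction energy from one end of the path to the other, with the products together as one complex. A single initial conformer lies behind the barrier. The drawing leaves out a hydrogen bond from a hydroxyl hydrogen to O6, present at the start. The thermal terms come from the uncorrected potential.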